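The bonds to be broken in `N#C[C:2]1=[C:7](c2c(F)c(F)c(F)c(F)c2F)[C@@H:6]2O[C@H:9]1[CH:3]=[CH:5]2>>N#C[C:2]#[C:7]c1c(F)c(F)c(F)c(F)c1F.o1[cH:6][cH:5][cH:3][cH:9]1` are C6-C7 and C9-C2. The step drawn here, read from left to right, is a retro-Diels-Alder loss of an alkyne from a 7-oxanorbornadiene to a furan. The reactant `N#C[C:2]1=[C:7](c2c(F)c(F)c(F)c(F)c2F)[C@H:6]2[CH:5]=[CH:3][C@@H:9]1O2` is a bicycle. Its six-membered carbocycle runs through C2, C7, C6, C5, C3 and C9, and one oxygen atom spans C6 and C9, joined to each by a single bond. This oxygen bridge divides the skeleton into two five-membered rings, each containing the oxygen atom, C6 and C9: one closes through C7 and C2, the other through C5 and C3. C2 and C7 share a double bond, and so do C3 and C5. C2 carries the cyano group in addition to its bonds to C7 and C9. C7 carries a pentafluorophenyl group, with fluorine on all five open carbons of that ring, in addition to its bonds to C2 and C6. C6, C9, C5 and C3 each carry one hydrogen. Breaking C6-C7 and C9-C2 separates the C2 and C7 pair from the remainder of the bicycle, and two molecules result. In the alkyne `N#C[C:2]#[C:7]c1c(F)c(F)c(F)c(F)c1F`, C2-C7 rises to a triple bond, leaving C2 with the cyano group and C7 with the pentafluorophenyl group as their one further substituent. In the furan `[cH:3]1[cH:5][cH:6]o[cH:9]1`, C6-C5 and C3-C9 rise to double bonds and C5-C3 drops to a single bond. In this class one molecule passes through the saddle point; its barriers here are measured from the reactant at its lowest located minimum, at B3LYP-D3(BJ)/def2-SVP, gas phase, on that level's own geometries and harmonic frequencies. At absolute zero the vibrations still hold energy, the zero-point energy; its change up to the saddle point corrects the electronic barrier. A correction of -2.2 kcal/mol leads from this step's barrier of 31.3 kcal/mol in electronic energy to 29.1 kcal/mol with zero-point energy. 222 steps of the class are counted: their median correction is -2.9 kcal/mol, and four of five run from -3.4 kcal/mol to -2.3 kcal/mol; this step's correction lies over that range. On a further step of the class take 2.9 kcal/mol off the electronic barrier and keep a margin of 0.6 kcal/mol: that held in at least four of five counted steps. Tried on this step: 31.3 kcal/mol with 2.9 kcal/mol taken off comes to 28.4 kcal/mol; the calculation gives 29.1 kcal/mol: 0.7 kcal/mol off, outside the margin. B3LYP-D3(BJ)/def2-SVP puts this step's electronic barrier too low: on the same geometries ωB97M-V/def2-TZVP gives 38.8 kcal/mol.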